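Bonds to make in `C/[CH:2]=[CH:7]/[CH:9]=[CH2:6].c1cc(C[CH:3]=[O:8])ccn1>>C[C@H:2]1[CH:7]=[CH:9][CH2:6][O:8][C@H:3]1Cc1ccncc1`: C2-C3 and C6-O8. Nothing drawn here breaks outright. What else changes: C2-C7 drops to a single bond, C9-C6 drops to a single bond, C3-O8 drops to a single bond, and C7-C9 rises to a double bond.

Reading the labels: C2 carries the methyl group, C6 is the methylene end of the diene, C3 is the aldehyde carbon with the pyridylmethyl group on it, and O8 is the aldehyde oxygen. The new ring runs C2, C7, C9, C6, O8, C3 and back to C2, and it holds six atoms, one of them oxygen. The pyridine ring stays as drawn on both sides. The step drawn here, read from left to right, is a hetero-Diels-Alder reaction of a diene with a heterodienophile. The transition state is endo, and its reacting atoms form a ring of six atoms.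

Open for me: how high is this saddle point? And when somebody says "the barrier", which number do they mean: which kind of energy, counted from where? One saddle point carries several correct numbers, so each one gets pinned down with its label.

Convention for these notes: unless something else is named, barriers are counted from the separated molecules and given in electronic energy, in the gas phase, at ωB97M-V/def2-TZVP//B3LYP-D3(BJ)/def2-SVP. Start from the bare electronic energy, where the calculation has a 23.9 kcal/mol barrier above the separated molecules, in electronic energy at ωB97M-V/def2-TZVP//B3LYP-D3(BJ)/def2-SVP in the gas phase.

Now the kinds of energy, one term at a time. Zero-point energy is the vibrational energy a molecule keeps even in its lowest vibrational state. With that term included, the step shows a 26.6 kcal/mol barrier above the separated molecules, in electronic energy with zero-point energy at ωB97M-V/def2-TZVP//B3LYP-D3(BJ)/def2-SVP in the gas phase. Enthalpy is the next stop, with a 25.4 kcal/mol barrier above the separated molecules, in enthalpy at ωB97M-V/def2-TZVP//B3LYP-D3(BJ)/def2-SVP in the gas phase. Going over to free energy brings a 40.9 kcal/mol barrier above the separated molecules, in free energy (harmonic, 1 atm) at ωB97M-V/def2-TZVP//B3LYP-D3(BJ)/def2-SVP in the gas phase. Handling the low modes after Grimme gives a 41.3 kcal/mol barrier above the separated molecules, in free energy (low modes after Grimme, 1 atm) at ωB97M-V/def2-TZVP//B3LYP-D3(BJ)/def2-SVP in the gas phase. What about the standard state? For the other standard state, the harmonic treatment comes to a 39.0 kcal/mol barrier above the separated molecules, in free energy (harmonic, 1 M) at ωB97M-V/def2-TZVP//B3LYP-D3(BJ)/def2-SVP in the gas phase. The Grimme treatment comes to a 39.4 kcal/mol barrier above the separated molecules, in free energy (low modes after Grimme, 1 M) at ωB97M-V/def2-TZVP//B3LYP-D3(BJ)/def2-SVP in the gas phase.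

Every one of those counts from the separated molecules. Where else can the count begin? At the complex that the two partners form. From that zero the same saddle point has a 26.6 kcal/mol barrier above the complex of the two partners, in electronic energy at ωB97M-V/def2-TZVP//B3LYP-D3(BJ)/def2-SVP in the gas phase. Free energy from the same start gives a 31.7 kcal/mol barrier above the complex of the two partners, in free energy (harmonic, 1 atm) at ωB97M-V/def2-TZVP//B3LYP-D3(BJ)/def2-SVP in the gas phase.

How far apart do the two zeros lie? Counted from the complex of the two partners the barrier in electronic energy at B3LYP-D3(BJ)/def2-SVP in the gas phase is 4.4 kcal/mol higher than counted from the separated molecules. One caution: in a basis of this size each partner borrows the other's basis functions once the two are close, which lowers the complex and the transition state by a few kcal/mol against the separated molecules (basis-set superposition).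

Where does the step lead? The step has a reaction energy that comes to -16.8 kcal/mol between the minima at the two ends of the path, in electronic energy at B3LYP-D3(BJ)/def2-SVP in the gas phase. It has a reaction energy that comes to -18.7 kcal/mol between the minima at the two ends of the path, in electronic energy at ωB97M-V/def2-TZVP//B3LYP-D3(BJ)/def2-SVP in the gas phase.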